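Groups on the reacting atoms, straight from the drawing of `N/[CH:8]=[CH:4]\O.C=[CH:5][NH:7]N>>C=[CH:5][CH:4](O)[CH:8](N)[NH:7]N`: C8 carries an amino group and C4 a hydroxyl group, with a carbon-carbon double bond between those two carbons, while C5 carries a methylene end and N7, and N7 carries an amino group of its own. This step is classed by the bonds that change in it: a carbon-carbon bond forms, a carbon-nitrogen bond forms, a carbon-nitrogen bond breaks and a carbon-carbon double bond becomes a single bond; the other members are steps that start from two molecules, taken from a public data set and computed anew, that share this pattern. The sorting looks at the changing bonds and at which of them share an atom, at nothing beyond in the molecules; the members hold up to 10 non-hydrogen atoms.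

The left molecule, `N/[CH:8]=[CH:4]\O`, is an alkene with one hydrogen and one heteroatom group on each carbon. The right one, `C=[CH:5][NH:7]N`, is vinylhydrazine: C5 is the inner carbon of the vinyl group, with one hydrogen, and N7 is the nitrogen bonded to it, also with one hydrogen. Neither molecule has a ring, and neither has a formal charge. Between them, C5-C4 forms and N7-C8 forms, and N7-C5 breaks. C4-C8 drops to a single bond. At the saddle point, C4, C5, N7 and C8 are the members of a ring of four atoms. In the product, `C=[CH:5][CH:4](O)[CH:8](N)[NH:7]N`, C4 bears the hydroxyl group, one hydrogen, C8 and the vinyl group, now joined through C5; C8 bears the amino group, one hydrogen, C4 and the hydrazine unit, now joined through N7. Each of these two carbons bears four different groups.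

One level throughout, B3LYP-D3(BJ)/def2-SVP, geometries and harmonic frequencies included; 298.15 K, ideal gases at 1 atm each; in this class two molecules meet at the saddle point; each barrier is taken from the separated molecules. Three terms lead from the electronic barrier to the free energy of activation: zero-point energy, thermal enthalpy, and minus the temperature times the entropy, each as a change. This step's barrier: 52.0 kcal/mol in electronic energy, 64.8 kcal/mol in free energy; the correction is +12.8 kcal/mol. Two molecules become one unit at the saddle point, so free motion turns into vibration: the entropy term alone comes to +13.5 kcal/mol. The class is counted over 210 steps: their median correction is +14.1 kcal/mol, and four in five of them fall between +12.6 kcal/mol and +15.5 kcal/mol; the step told here lies inside that range. With only the electronic barrier of a further step in hand: add 14.1 kcal/mol, keep 1.5 kcal/mol as margin; at least four of five counted steps lay inside. Here: 52.0 kcal/mol plus 14.1 kcal/mol makes 66.1 kcal/mol, against 64.8 kcal/mol computed: 1.3 kcal/mol apart, inside the margin.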